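`COC(=O)[C:9]1=[C:5](c2ccccc2F)[CH2:4][N:8]=[N:2][CH2:1]1`

What has to happen to C4-N8 and C1-N2 in `COC(=O)[C:9]1=[C:5](c2ccccc2F)[CH2:4][N:8]=[N:2][CH2:1]1>>COC(=O)[C:9]([C:5](c1ccccc1F)=[CH2:4])=[CH2:1].[N:8]#[N:2]`, and which other bonds change with them?

As drawn, from left to right, this step is a retro-Diels-Alder loss of dinitrogen from a 3,6-dihydropyridazine to a diene.

C4-N8 and C1-N2 both break, and each of them joins a ring nitrogen to a methylene carbon. The reactant is a six-membered ring with two neighbouring nitrogens. N8 and N2 share a double bond, N8 carries C4, and N2 carries C1. C4 and C1 are in turn joined to C5 and C9, and these two carbons share the carbon-carbon double bond of the ring. C9 bears a methyl ester group through its carbonyl carbon. C5 bears a phenyl ring with a fluorine on the ring carbon next to the one attached to C5.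

Now follow the electrons of the drawing through the ring. With both carbon-nitrogen bonds broken, the two nitrogens form a separate molecule, dinitrogen, in which N2-N8 is a triple bond. C4-C5 rises to a double bond. C9-C1 rises to a double bond as well. C5-C9 drops to a single bond, and it is the link between the two halves of the diene. In that diene, C4 and C1 are the methylene ends, each with its two hydrogens, while C5 and C9 are the inner carbons. No new pair of atoms becomes bonded in the drawing: each bond that gains order already stands in the ring.

A solvent model enters by single points alone, on the geometries optimised in the gas phase; as its zero a barrier has the reactant at its lowest located minimum; every barrier here is an electronic energy at B3LYP-D3(BJ)/def2-SVP. The barrier of this step is 12.0 kcal/mol in the gas phase, 13.7 kcal/mol in a conductor-like polarizable continuum model of acetonitrile, and the shift is +1.7 kcal/mol. Among the steps counted for the class, 345 in all, the same change of medium shifts the barrier by +1.9 kcal/mol in the median, and by +0.8 kcal/mol to +2.3 kcal/mol in eight of ten; this step is one of the counted; it lies within that span. With a further step of the class in view, the estimate of the barrier in the conductor-like model of acetonitrile is the value in the gas phase plus 1.9 kcal/mol; the margin on that is 1.1 kcal/mol (so far does the span reach from its median); no error of a continuum model is in that margin, only the spread of the shift; the margin of this class is larger than half of its median shift (1.1 kcal/mol against 1.9 kcal/mol): in eight of ten counted steps the barrier shifts the same way, by +0.8 kcal/mol at one end and +2.3 kcal/mol at the other. On the present step 12.0 kcal/mol plus 1.9 kcal/mol comes out at 13.9 kcal/mol; the calculation in the conductor-like model of acetonitrile gives 13.7 kcal/mol, so that 0.2 kcal/mol lies between the two, inside the margin; had nothing been added, 1.7 kcal/mol would lie between the two.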